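In `C/[N+:2]([CH2-:7])=[CH:5]/C#N`, N2 carries a methyl group and has two other carbon neighbours. C5 is doubly bonded to N2 and bears one hydrogen and the cyano group; C7 is a methylene end, drawn with the formal negative charge, and N2 bears the formal positive charge. In `CO/[CH:1]=[CH:3]/C`, C1 and C3 are the two ends of a carbon-carbon double bond: C1 bears the methoxy group through its oxygen, C3 bears a methyl group, and each has one hydrogen.

Which end of one partner meets which end of the other? The drawn product settles it: in `CO[C@@H:1]1[CH2:7][N:2](C)[C@@H:5](C#N)[C@H:3]1C`, C7 is joined to C1 and C5 to C3. So the methylene end meets the carbon with the methoxy group, and the carbon with the cyano group meets the carbon with the methyl group.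

What becomes of the bonds between them? Two new bonds form in the same step, C5-C3 and C7-C1. C3-C1 drops to a single bond.

What does the product look like? It is a five-membered ring of four carbons and one nitrogen. Going round it, the atoms are C1, C7, N2, C5 and C3, and then C1 again. N2 has three single bonds, one of them to its methyl group, and no formal charge. C1, C3 and C5 are drawn as stereocentres, and C7 is a methylene group of the ring.

What shape does the transition state have? This step passes through the exo transition state. Endo and exo go by the alkene's methyl group here, and not by its ether group.

Each number in a solvent rests on single points at the gas-phase geometries, in electronic energy at B3LYP-D3(BJ)/def2-SVP, and is set against the gas phase; the barrier is counted from the complex of the two partners; up to 0.5 kcal/mol counts as about the same. For this exo transition state, the calculation finds a barrier of 10.4 kcal/mol in the gas phase. For acetonitrile, the conductor-like model raises the barrier by 1.4 kcal/mol; SMD raises it by 1.7 kcal/mol. For toluene, the conductor-like model raises the barrier by 0.7 kcal/mol; SMD raises it by 0.9 kcal/mol. Acetonitrile leaves the barrier 0.7 kcal/mol above where toluene leaves it, both in the conductor-like model.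

The charges are IAO charges. The labelled atoms are C1 and C3 of the alkene with the methoxy group, and C5, N2 and C7 of the partner with the cyano group; at them C5-C3 and C7-C1 form, C3-C1 drops to a single bond, and C7-N2, drawn single on both sides, changes in computed bond order. The labelled atoms bear 0.18 e less charge, whatever its sign, at the transition state than at the reactant end of the path. Of every 100 steps computed alike whose labelled atoms bear over 0.10 e less charge, signs aside, at the transition state, acetonitrile in the conductor-like model lowers the barrier in 31, leaves it about the same in 36 and raises it in 33: this step is one of the 33 with the higher barrier; in SMD acetonitrile raises this step's barrier.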